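One bond has to be made and one broken in `CN(C)C(=O)[C:7](=[O:2])[CH2:6][Si:4](C)(C)C>>CN(C)C(=O)[C:7]([O:2][Si:4](C)(C)C)=[CH2:6]`: Si4-O2 forms and Si4-C6 breaks. The step drawn here, read from left to right, is a 1,3-shift of a silyl group from carbon to oxygen. The reactant `CN(C)C(=O)[C:7](=[O:2])[CH2:6][Si:4](C)(C)C` is an alpha-keto amide, with a ketone carbon and an amide carbon bonded directly to each other. The ketone carbon is C7, and it carries O2 as its carbonyl oxygen. The amide carbon bears its own oxygen and a nitrogen with two methyl groups, and this dimethylamide group stands on C7. The other neighbour of C7 is the methylene carbon C6, which carries two hydrogens and the trimethylsilyl group. Silicon, Si4, therefore has four carbon neighbours in the reactant: C6 and three methyl carbons. The migrating silicon starts on C6, and O2 is the oxygen that receives it, with C7 lying between these two atoms. Two further bonds change along this same chain of atoms. C6-C7 rises to a double bond, and C7-O2 drops to a single bond. The three methyl groups on silicon, the two hydrogens on C6 and the whole dimethylamide group appear on both sides of the reaction unchanged. Neither structure carries a formal charge, and the two molecules are isomers. New in the product `[CH2:6]=[C:7]([O:2][Si:4](C)(C)C)C(=O)N(C)C`, a silyl enol ether, is the oxygen bridge from C7 to Si4; C6 is now a terminal methylene end, bearing its two hydrogens and C7 alone. On geometries from B3LYP-D3(BJ)/def2-SVP throughout: electronic energies in the gas phase, with barriers from the reactant at its lowest located minimum. At M06-2X/def2-TZVP this step's barrier is 33.4 kcal/mol, at ωB97M-V/def2-TZVP 32.5 kcal/mol: a move by -0.9 kcal/mol. The class's own record, 118 steps computed alike: a median move of -0.6 kcal/mol, eight of ten from -0.9 kcal/mol to -0.4 kcal/mol: this step lies at the lower edge of that span. For a next step of this class computed alike: add the class's median to the barrier at M06-2X/def2-TZVP and allow for 0.3 kcal/mol: in eight of ten or more of these steps the sum lay that near the barrier at ωB97M-V/def2-TZVP. For this step the sum is 32.8 kcal/mol and the barrier at ωB97M-V/def2-TZVP 32.5 kcal/mol: 0.3 kcal/mol apart, within the allowance; without the median added the miss is 0.9 kcal/mol; this step is itself among the 118 steps counted.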